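Which bonds have to be made and broken in `CC[C:1]#[N+:3][CH2-:5].COC(=O)C[C:2]#[C:8]C>>CC[C:1]1=[N:3][CH2:5][C:8](C)=[C:2]1CC(=O)OC`? As drawn, from left to right, this step is a 1,3-dipolar cycloaddition of a nitrile ylide to an alkyne. You make two bonds, C1-C2 and C5-C8, and you break none. What is the first molecule? It is a chain of three atoms: C5, N3 and C1. C5 is a methylene end with a formal negative charge, N3 bears a formal positive charge and is triply bonded to C1, and C1 carries an ethyl group. And the second molecule? Its triple bond is C2-C8. C8 carries a methyl group, and C2 carries a methylene group that leads on to a methyl ester group. What do the two new bonds close? C1 and C5 are joined through N3, and C2 and C8 are joined to each other, so a five-membered ring closes. In the product, C2-C8 is a double bond, and N3 is doubly bonded to C1. C5 is a ring methylene between N3 and C8, and the product is neutral as drawn. The structures are the gas-phase ones throughout, and a solvent model is laid on them in single-point calculations; all barriers rest on electronic energies from B3LYP-D3(BJ)/def2-SVP; every barrier is taken from the separated molecules. The barrier of this step is 5.3 kcal/mol in the gas phase, 9.0 kcal/mol in a conductor-like polarizable continuum model of acetonitrile; the shift with the change of medium is +3.7 kcal/mol. Across the 305 steps counted in this class, the shift of the barrier has +1.8 kcal/mol as its median and +1.1 kcal/mol to +2.6 kcal/mol as the span of eight in ten; this step is one of the counted; it lies above that span. As for a further step of this class, its barrier in the gas phase plus 1.8 kcal/mol stands for the one in the conductor-like model of acetonitrile, in most cases within 0.8 kcal/mol, the farthest that the span runs from its median; the margin takes up the spread of the shift: how near a continuum model comes to a real solvent is another matter. This step's barrier by the rule is 5.3 kcal/mol plus 1.8 kcal/mol, which is 7.1 kcal/mol, beside 9.0 kcal/mol computed in the conductor-like model of acetonitrile, so that 1.9 kcal/mol lies between the two, outside the margin; the barrier in the gas phase, left as it is, lies 3.7 kcal/mol from the value computed in the conductor-like model of acetonitrile.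

How often such an estimate holds was counted on some computed cases of the class; for further cases it may hold less often.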